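`CS[C:8](=[S:3])[O:1][c:7]1cccc(-c2ccoc2)c1`

In the reactant, C8 carries three groups: a methylsulfanyl group, the sulfur atom S3 joined by a double bond, and the oxygen atom O1, which links C8 to C7 of a benzene ring. That ring bears a furan ring at the position meta to C7. The reaction as drawn is `CS[C:8](=[S:3])[O:1][c:7]1cccc(-c2ccoc2)c1>>CS[C:8]([S:3][c:7]1cccc(-c2ccoc2)c1)=[O:1]`. As drawn, from left to right, this step is a 1,3 shift of an aryl group from oxygen to sulfur in O-aryl thiono compounds. C7-S3 forms and C7-O1 breaks, while O1-C8 rises to a double bond and C8-S3 drops to a single bond. The methylsulfanyl group stays on C8, and the furan ring stays on the benzene ring.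

How high is the saddle point between these two structures? One saddle point can be quoted as several numbers, all correct. Which kind of energy and which starting point stand behind each of them?

Unless something else is named, barriers are counted from the reactant at its lowest located minimum and given in electronic energy, in the gas phase, at ωB97M-V/def2-TZVP//B3LYP-D3(BJ)/def2-SVP. On that count the step has a barrier that comes to 41.8 kcal/mol in electronic energy above the reactant at its lowest located minimum at ωB97M-V/def2-TZVP//B3LYP-D3(BJ)/def2-SVP in the gas phase. Zero-point energy is the vibrational energy that a molecule keeps even in its lowest vibrational state. With this term the step has a barrier that comes to 40.1 kcal/mol in electronic energy with zero-point energy above the reactant at its lowest located minimum at ωB97M-V/def2-TZVP//B3LYP-D3(BJ)/def2-SVP in the gas phase. For the same term, going from electronic energy to electronic energy with zero-point energy at B3LYP-D3(BJ)/def2-SVP in the gas phase lowers the barrier, counted from the reactant at its lowest located minimum, by 1.7 kcal/mol. Enthalpy is the next kind, and here the step has a barrier that comes to 40.0 kcal/mol in enthalpy above the reactant at its lowest located minimum at ωB97M-V/def2-TZVP//B3LYP-D3(BJ)/def2-SVP in the gas phase. For this kind, going from electronic energy to enthalpy at B3LYP-D3(BJ)/def2-SVP in the gas phase lowers the barrier, counted from the reactant at its lowest located minimum, by 1.8 kcal/mol. Free energy comes next, where the step has a barrier that comes to 41.7 kcal/mol in free energy (harmonic, 1 atm) above the reactant at its lowest located minimum at ωB97M-V/def2-TZVP//B3LYP-D3(BJ)/def2-SVP in the gas phase. At this stage, going from electronic energy to free energy (harmonic, 1 atm) at B3LYP-D3(BJ)/def2-SVP in the gas phase moves the barrier, counted from the reactant at its lowest located minimum, by 0.1 kcal/mol: the two values count as about the same. The treatment of the low modes is the next choice, and the step has a barrier that comes to 40.7 kcal/mol in free energy (low modes after Grimme, 1 atm) above the reactant at its lowest located minimum at ωB97M-V/def2-TZVP//B3LYP-D3(BJ)/def2-SVP in the gas phase. The standard state is the remaining choice. Its two barriers are a barrier that comes to 41.7 kcal/mol in free energy (harmonic, 1 M) above the reactant at its lowest located minimum at ωB97M-V/def2-TZVP//B3LYP-D3(BJ)/def2-SVP in the gas phase and a barrier that comes to 40.7 kcal/mol in free energy (low modes after Grimme, 1 M) above the reactant at its lowest located minimum at ωB97M-V/def2-TZVP//B3LYP-D3(BJ)/def2-SVP in the gas phase. For the harmonic case, going from electronic energy to free energy (harmonic, 1 M) at B3LYP-D3(BJ)/def2-SVP in the gas phase moves the barrier, counted from the reactant at its lowest located minimum, by 0.1 kcal/mol: the two values count as about the same.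

From where is the barrier counted? The drawing holds one molecule on each side. The minimum at the reactant end of the path is a starting point of its own, and from it the step has a barrier that comes to 41.8 kcal/mol in electronic energy above the minimum at the reactant end of the path at ωB97M-V/def2-TZVP//B3LYP-D3(BJ)/def2-SVP in the gas phase.

The step leads to `CS[C:8](=[O:1])[S:3][c:7]1cccc(-c2ccoc2)c1`, in which S3 links C8 to C7 and O1 stands on C8 by a double bond. The path shows a reaction energy that comes to -13.6 kcal/mol in electronic energy between the minima at the two ends of the path at B3LYP-D3(BJ)/def2-SVP in the gas phase. It also shows a reaction energy that comes to -15.0 kcal/mol in electronic energy between the minima at the two ends of the path at ωB97M-V/def2-TZVP//B3LYP-D3(BJ)/def2-SVP in the gas phase.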